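In `CC[C:4]#[N+:5][N-:9]C.CC[N:7]=[C:6]=[S:8]>>CC[c:4]1[n:5][n:9](C)/[c:6](=[N:7]\CC)[s:8]1` you have two bonds to make, C4-S8 and N9-C6. Read the partners off the drawing. C4 carries an ethyl group and a triple bond to N5, N5 is bonded to N9, and N9 bears a formal negative charge and a methyl group. In the other partner C6 stands between N7 and S8, with a double bond to each. So S8 reaches C4, N9 reaches C6, C4-N5 drops to a double bond, and S8-C6 drops to a single bond. The drawn product has a five-membered ring. As drawn, from left to right, this step is a 1,3-dipolar cycloaddition of a nitrile imine to an isothiocyanate.

How high is the barrier of this step? Which kind of energy do you quote it in, and from which zero do you count?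

Start with the bare number. Unless something else is named, an energy here is an electronic energy at ωB97M-V/def2-TZVP on geometries from B3LYP-D3(BJ)/def2-SVP in the gas phase, and a barrier is counted from the separated molecules. For the step as drawn, the calculation gives a barrier of 7.7 kcal/mol in electronic energy above the separated molecules at ωB97M-V/def2-TZVP//B3LYP-D3(BJ)/def2-SVP in the gas phase.

Now walk through the kinds of energy, one at a time. What happens with zero-point energy? You get a barrier of 8.5 kcal/mol in electronic energy with zero-point energy above the separated molecules at ωB97M-V/def2-TZVP//B3LYP-D3(BJ)/def2-SVP in the gas phase. Enthalpy comes next, with a barrier of 8.0 kcal/mol in enthalpy above the separated molecules at ωB97M-V/def2-TZVP//B3LYP-D3(BJ)/def2-SVP in the gas phase. And free energy? Here the step has a barrier of 21.9 kcal/mol in free energy (harmonic, 1 atm) above the separated molecules at ωB97M-V/def2-TZVP//B3LYP-D3(BJ)/def2-SVP in the gas phase. The treatment of low modes after Grimme gives each vibration an entropy between that of a harmonic oscillator and that of a free rotor, closer to the rotor the softer the vibration is, and it leaves zero-point energy and enthalpy harmonic. With that treatment the step shows a barrier of 22.0 kcal/mol in free energy (low modes after Grimme, 1 atm) above the separated molecules at ωB97M-V/def2-TZVP//B3LYP-D3(BJ)/def2-SVP in the gas phase. Now change the standard state. The harmonic route leads to a barrier of 20.0 kcal/mol in free energy (harmonic, 1 M) above the separated molecules at ωB97M-V/def2-TZVP//B3LYP-D3(BJ)/def2-SVP in the gas phase. The Grimme route leads to a barrier of 20.1 kcal/mol in free energy (low modes after Grimme, 1 M) above the separated molecules at ωB97M-V/def2-TZVP//B3LYP-D3(BJ)/def2-SVP in the gas phase.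

From where is the barrier counted? A second starting point gives a barrier of 15.3 kcal/mol in electronic energy above the complex of the two partners at ωB97M-V/def2-TZVP//B3LYP-D3(BJ)/def2-SVP in the gas phase. Enthalpy from there comes out as a barrier of 14.2 kcal/mol in enthalpy above the complex of the two partners at ωB97M-V/def2-TZVP//B3LYP-D3(BJ)/def2-SVP in the gas phase. The free energy on the Grimme route reads as a barrier of 16.9 kcal/mol in free energy (low modes after Grimme, 1 M) above the complex of the two partners at ωB97M-V/def2-TZVP//B3LYP-D3(BJ)/def2-SVP in the gas phase. How far apart do the two zeros lie? Counted from the complex of the two partners the barrier in electronic energy at B3LYP-D3(BJ)/def2-SVP in the gas phase is 10.0 kcal/mol higher than counted from the separated molecules. One caution: in a basis of this size each partner borrows the other's basis functions once the two are close, which lowers the complex and the transition state by a few kcal/mol against the separated molecules (basis-set superposition).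

Where does the step lead? It ends at `CC/N=c1/sc(CC)nn1C`. The step has a reaction energy of -41.6 kcal/mol in electronic energy between the minima at the two ends of the path at B3LYP-D3(BJ)/def2-SVP in the gas phase. It also has a reaction energy of -50.5 kcal/mol in electronic energy between the minima at the two ends of the path at ωB97M-V/def2-TZVP//B3LYP-D3(BJ)/def2-SVP in the gas phase.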